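Let us put the two molecules on the board: the diene `C[c:6]1c(=O)o[cH:9][cH:3][cH:2]1` and the alkyne `FC(F)(F)[C:1]#[CH:5]`. C6 carries the methyl group and is bonded to the ring carbonyl carbon, while C9 is bonded to the ring oxygen and bears a hydrogen. On the alkyne, C5 is the terminal carbon with its hydrogen, and C1 carries the trifluoromethyl group. We join them as drawn: `C[c:6]1c(=O)o[cH:9][cH:3][cH:2]1.FC(F)(F)[C:1]#[CH:5]>>C[C@:6]12C(=O)O[C@H:9]([CH:3]=[CH:2]1)[C:1](C(F)(F)F)=[CH:5]2`. C6-C5 forms and C9-C1 forms. Reading across the drawing, C2-C3 rises to a double bond, C6-C2 and C3-C9 drop to single bonds, and the triple bond C5-C1 is drawn double in the product.

Now we make one change. We take the trifluoromethyl group off C1 and put a 2-thienyl ring there, which gives the alkyne `c1csc([C:1]#[CH:5])c1`. The diene stays as it is. The new group sits directly on a reacting atom, the carbon that takes up the new bond to C9.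

What would a forecaster make of this from the structures alone? The forecaster reasoned that the pyrone would act as the electron acceptor and the alkyne as the donor. A 2-thienyl group on C1 would raise the filled orbital of the alkyne and should stabilize C1 by conjugation. The forecaster mistakenly judged that member matched to the bonds as drawn: on this reasoning a match would join C5 to the pyrone's electrophilic end, which is C9, not C6. The trifluoromethyl group would lower the alkyne orbitals and should offer C1 no such help. The forecaster concluded that the 2-thienyl member would have the lower barrier and guessed a size for the gap.

Unless something else is named, an energy here is an electronic energy at ωB97M-V/def2-TZVP on geometries from B3LYP-D3(BJ)/def2-SVP in the gas phase, and a barrier is counted from the separated molecules. For the ranking of the two members in the calculation, the blind forecast that the 2-thienyl member would have the lower barrier does not hold: the barrier in electronic energy above the separated molecules at ωB97M-V/def2-TZVP//B3LYP-D3(BJ)/def2-SVP in the gas phase for the trifluoromethyl member, 18.5 kcal/mol, is lower than that for the 2-thienyl member, 23.6 kcal/mol. The blind forecast of 3.0 kcal/mol for the gap by which the 2-thienyl member would lie below the other, both barriers taken in electronic energy above the separated molecules at ωB97M-V/def2-TZVP//B3LYP-D3(BJ)/def2-SVP in the gas phase, came out 8.1 kcal/mol too large.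

In the calculation, the barrier in electronic energy above the separated molecules at ωB97M-V/def2-TZVP//B3LYP-D3(BJ)/def2-SVP in the gas phase of the 2-thienyl member lies 5.1 kcal/mol above that of the trifluoromethyl member. We set one more pair beside it: the barrier in electronic energy above the separated molecules at B3LYP-D3(BJ)/def2-SVP in the gas phase for the 2-thienyl member, 19.2 kcal/mol, is higher than that for the trifluoromethyl member, 14.4 kcal/mol. At the product end of the step, the reaction energy in electronic energy between the separate, relaxed molecules of the two sides at ωB97M-V/def2-TZVP//B3LYP-D3(BJ)/def2-SVP in the gas phase for the trifluoromethyl member, -45.0 kcal/mol, is lower than that for the 2-thienyl member, -38.6 kcal/mol.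

Now we look at each transition state in turn. By bond order is meant the Wiberg bond order in the IAO basis, by charge the IAO charge, at B3LYP-D3(BJ)/def2-SVP. We begin with the two new bonds. The transition state is early in both members. In the optimised structure, C9-C1 and C6-C5 are about equally far along at the transition state of the trifluoromethyl member. The two members are about the same in the mean share of their change in bond order that the two forming bonds have made, the charge on C6, the charge on C9 and the synchronicity, all at the transition state.

The changed group stands on C1. The next thing to ask about is that atom itself. In the computed structures, the charge on C1 at the transition state of the trifluoromethyl member, -0.11 e, is more negative than that at the transition state of the 2-thienyl member, -0.05 e. At its neighbour C5, the charge on C5 at the transition state of the 2-thienyl member, -0.20 e, is more negative than that at the transition state of the trifluoromethyl member, -0.15 e.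

Does the charge on C5 at the transition state go along with the barrier here?

In this pair the lower barrier in electronic energy above the separated molecules at ωB97M-V/def2-TZVP//B3LYP-D3(BJ)/def2-SVP in the gas phase goes with the less negative charge on C5 at the transition state.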